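The forecaster could see the drawn structures, the bonds that change, the level and the medium; it could see no number of the calculation. The reaction as drawn is `CC/[CH:5]=[N+:6](/C)[CH2-:1].CO/[CH:9]=[CH:2]/C>>CC[C@@H:5]1[N:6](C)[CH2:1][C@@H:9](OC)[C@@H:2]1C`. The step drawn here, read from left to right, is a 1,3-dipolar cycloaddition of an azomethine ylide to an alkene. Partner A is `[CH2-:1]/[N+:6](C)=[CH:5]\CC`, which bears C1, C5 and N6, and partner B is `C/[CH:2]=[CH:9]/OC`, which bears C2 and C9. Reading the drawing atom by atom, partner A is a chain of three atoms with N6 in the middle. N6 carries the formal positive charge and a methyl group. C1 is a methylene end with the formal negative charge, and C5 bears an ethyl group. In partner B, C9 bears the methoxy group and C2 bears the methyl group. Two bonds form, C5-C2 and C1-C9, so a five-membered ring closes that holds N6 and the four carbons. The drawn double bonds C5-N6 and C2-C9 each drop to a single bond.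

The forecaster reasoned that partner A carried no withdrawing group and would be a very reactive dipole. It reasoned that the methoxy group would donate into the double bond of partner B, and that such a dipole would prefer an acceptor. The forecaster concluded that the electronic match would be poor and that the barrier should stand above that of an activated alkene. The two forming bonds were expected to be unequal. The forecaster pictured C1 as an unsubstituted and strongly nucleophilic carbon. It argued that C5 would have to reach the methyl-bearing C2, and that the ethyl and methyl groups would hinder that contact. C1-C9 should therefore be the shorter bond at the transition state, and C5-C2 should be the longer one. The forecaster expected an early transition state from a reactive dipole and a barrier of this kind, and expected both forming bonds to be still long there.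

Now to the calculation. Here the level is M06-2X/def2-TZVP//B3LYP-D3(BJ)/def2-SVP in the gas phase, energies are told in electronic energy and a barrier is measured from the complex of the two partners, save where something else is named. This step's numbers are for its exo transition state, which lies above the endo one. Endo and exo go by the alkene's methyl group here, and not by its ether group. The path runs in one stage, through a saddle point with a single imaginary frequency of 358i cm-1. How high is that saddle point? Keeping the structures of the saddle point and of the minima on both sides as B3LYP-D3(BJ)/def2-SVP gave them, the barrier in electronic energy above the complex of the two partners in the gas phase is 8.2 kcal/mol at B3LYP-D3(BJ)/def2-SVP, 8.7 kcal/mol at PBE0-D3(BJ)/def2-TZVP, 10.9 kcal/mol at ωB97X-D/6-311+G(d,p), 12.1 kcal/mol at ωB97X-D/def2-TZVP and 10.8 kcal/mol at M06-2X/def2-TZVP. The blind forecast of 11.0 kcal/mol for the barrier in electronic energy above the complex of the two partners at M06-2X/def2-TZVP//B3LYP-D3(BJ)/def2-SVP in the gas phase turned out 0.2 kcal/mol too high, which counts as a hit. Past the saddle point, the step as a whole carries a -57.4 kcal/mol reaction energy at M06-2X/def2-TZVP//B3LYP-D3(BJ)/def2-SVP in the gas phase, in electronic energy, between the minima at the two ends of the path.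

The geometry of the saddle point comes next, beginning with the contact between the substituted carbons. The optimised structure has a C5-C2 distance of 2.45 Å at the transition state. The forecast of 2.45 Å for C5-C2 turned out exactly right, which counts as a hit. At the methylene end of the ring, the same structure has a C1-C9 distance of 2.44 Å. The forecast of 2.20 Å for C1-C9 turned out 0.24 Å too short. For scale, the path ends with a C5-C2 distance of 1.55 Å at the product end of the path and a C1-C9 distance of 1.55 Å.

The electrons at the saddle point are the next question. By bond order is meant the Wiberg bond order in the IAO basis, by charge the IAO charge, at B3LYP-D3(BJ)/def2-SVP. Between the two molecules, partner A has given up 0.11 e of charge at the transition state, and partner B has taken up 0.11 e of charge at the transition state. How far have the forming bonds come? The computed structure has a C5-C2 bond order of 0.27 at the transition state and a C1-C9 bond order of 0.29. The bonds that the partners bring in stand at a C5-N6 bond order of 1.32, a C2-C9 bond order of 1.56 and a C1-N6 bond order of 1.27. C5-C2 has covered 28% of the way to its product bond order, and C1-C9 has covered 29% of the way to its product bond order. C1-C9 and C5-C2 are about equally far along at the transition state, with a synchronicity of 0.98 at the transition state. The motion across the saddle point tells the same two bonds apart: of the stretching of the two forming bonds in the imaginary mode, C5-C2 makes up 44%, and of the stretching of the two forming bonds in the imaginary mode, C1-C9 makes up 56%. The two forming bonds have made 28% of their change in bond order on average at the transition state. The blind forecast that the transition state would be early holds: this is an early transition state.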